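`Br[C:4]([CH:9]=[CH2:1])=[CH2:5].O=C/[CH:3]=[CH:8]/C(F)(F)F>>O=C[C@@H:3]1[CH2:1][CH:9]=[C:4](Br)[CH2:5][C@H:8]1C(F)(F)F`

`Br[C:4]([CH:9]=[CH2:1])=[CH2:5].CC/[CH:8]=[CH:3]/C=O>>CC[C@H:8]1[CH2:5][C:4](Br)=[CH:9][CH2:1][C@@H:3]1C=O`

The two reactions drawn here belong to one class: read from left to right, each is a Diels-Alder reaction.

A single group separates the two reactions: C8 of the unsaturated aldehyde carries a trifluoromethyl group in the trifluoromethyl member and an ethyl group in the ethyl member. The rest of the drawing is shared. The diene in both members is a brominated butadiene whose four carbons run C1, C9, C4, C5, with double bonds at C1-C9 and C4-C5 and the bromine atom on C4. The dienophile in each member is an aldehyde whose double bond joins C3 and C8, and its formyl group stands on C3. Two bonds form: C1-C3 and C5-C8. No bond breaks. C1-C9, C4-C5 and C3-C8 each drop to a single bond, and C9-C4 rises to a double bond. The changed group stands directly on C8, an atom of the new bond C5-C8, and next to C3, an atom of the new bond C1-C3. Each product is a cyclohexene, its six-carbon ring running C3, C1, C9, C4, C5, C8. The ring double bond bears the bromine atom at C4, C3 bears the formyl group, and C8 bears the trifluoromethyl or ethyl group of that member.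

The geometries come from the gas phase for both media; the two barriers have one kind of zero: the separated molecules; a gap is called only where it is larger than 1.0 kcal/mol; the kind of energy and the level stay the same throughout: electronic energy, at B3LYP-D3(BJ)/def2-SVP. The trifluoromethyl member comes to a barrier of 6.7 kcal/mol in the gas phase, the ethyl member to one of 11.3 kcal/mol; the trifluoromethyl member's is the lower by 4.6 kcal/mol. In a conductor-like polarizable continuum model of acetonitrile the barrier is 7.6 kcal/mol for the trifluoromethyl member and 12.9 kcal/mol for the ethyl member, a gap of 5.3 kcal/mol with the trifluoromethyl member as the lower. The trifluoromethyl member's barrier moves by +0.9 kcal/mol from the gas phase to the conductor-like model of acetonitrile, the ethyl member's by +1.6 kcal/mol; taken as the ethyl member's barrier less the trifluoromethyl member's, the gap is +4.6 kcal/mol in the gas phase and +5.3 kcal/mol in the conductor-like model of acetonitrile, a move of 0.7 kcal/mol. Over 3,459 counted pairs, made of 3,704 reactions of this class, a gap moves by 0.4 kcal/mol in the median where a barrier moves by 0.8 kcal/mol (sizes alone), and by 1.0 kcal/mol or less in eight pairs of ten; where the gap is called in the gas phase, in 2,014 pairs, the order holds in the conductor-like model of acetonitrile in 1,714, turns in 3 and is too close to call in 297; this pair is one of those counted. For a further pair of this class, what the gap is in the gas phase serves as the estimate in the conductor-like model of acetonitrile, and 1.0 kcal/mol is what eight of ten keep within; a single barrier is another matter: its median move, 0.8 kcal/mol, is at least twice the gap's, 0.4 kcal/mol; the 1.0 kcal/mol comes from the spread of the gaps' moves and holds nothing of the error of the continuum model. Worked on this pair: a move of 0.7 kcal/mol, within the 1.0 kcal/mol that eight of ten keep; the pair's order holds: the trifluoromethyl member has the lower barrier in the gas phase and in the conductor-like model of acetonitrile.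

How often such an estimate holds was counted on some computed cases of the class; for further cases it may hold less often.

Outside that comparison, on the same geometries, the more reliable ωB97M-V/def2-TZVP gives gas-phase barriers of 14.8 kcal/mol for the trifluoromethyl member and 18.4 kcal/mol for the ethyl member.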